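Question: the step `C[C:4](=[C:5]=O)[CH2:3]N>>C[CH:4]1[C:5](=O)[CH:3]1N` has to make C4-H3 and C3-C5 and to break C3-H3; what barrier does it have in two kinds of calculation, where does it stand among its like, and what is to be allowed for on a next step of its class? The class of this step gathers steps that start from one molecule, drawn from a public data set and recomputed alike, in each of which, as here, a carbon-carbon bond forms, a carbon-hydrogen bond forms, a carbon-hydrogen bond breaks and a carbon-carbon double bond becomes a single bond. In the steps of one class the same bonds change and the same ones share an atom; the members have at most 9 non-hydrogen atoms. The reactant is a ketene: C5 is doubly bonded both to C4 and to its oxygen. C4 carries a methyl group and C3. C3 is a methylene carbon bearing an amino group and two hydrogens, one of them H3. C3-H3 breaks and C4-H3 forms, which carries H3 across to the neighbouring carbon. In the same step C3 binds C5 through the new bond C3-C5, and C4-C5 drops to a single bond. At the saddle point the reacting atoms C3, H3, C4 and C5 form a ring of four atoms. The product is a cyclopropanone, with a new ring of three carbons closed by C3-C5: C5 is now the carbonyl carbon of that ring, C4 bears the methyl group and the former H3, and C3 bears the amino group and its remaining hydrogen. Both barriers are electronic energies in the gas phase, counted from the minimum at the reactant end of the path, on geometries from B3LYP-D3(BJ)/def2-SVP. This step's barrier is 69.2 kcal/mol at M06-2X/def2-TZVP and 67.2 kcal/mol at ωB97M-V/def2-TZVP: it moves by -2.0 kcal/mol. In its class, 53 steps computed alike, the same change comes to -0.5 kcal/mol in the median and to between -2.0 kcal/mol and +0.8 kcal/mol in eight of ten: this step lies at the lower edge of that span. A small median move, -0.5 kcal/mol: the allowance is what to mind; the barrier at ωB97M-V/def2-TZVP of a next step computed alike is estimated by its barrier at M06-2X/def2-TZVP with the class's median added, give or take 1.5 kcal/mol: the sum lay that near in eight of ten or more of the steps counted. This step's own two misses: 2.0 kcal/mol with nothing added, 1.5 kcal/mol with the median added (68.7 kcal/mol against 67.2 kcal/mol); the second is within the allowance. This step is one of the 53 steps counted.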